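`Clc1ccccc1[C:2]1=[CH:1][CH:7]=[CH:4][CH2:6][S:8]1`

I start with the drawing. C2 carries the chlorophenyl ring, with the chlorine ortho to C2. C2 is also bonded to S8. C6 is the methylene carbon, bonded to S8 and to C4. C1, C7 and C4 each carry one hydrogen. C2 is doubly bonded to C1, and C7 is doubly bonded to C4. The ring of the reactant has six atoms. I write the step out: `Clc1ccccc1[C:2]1=[CH:1][CH:7]=[CH:4][CH2:6][S:8]1>>Clc1ccccc1[C:2](/[CH:1]=[CH:7]\[CH:4]=[CH2:6])=[S:8]`

The step drawn here, read from left to right, is a six-electron ring opening of a 2H-thiopyran, in which the bond from sulfur to the saturated ring carbon breaks, to an open-chain thiocarbonyl compound with a cis middle double bond.

Now the bookkeeping, one bond at a time. S8-C6 breaks. S8-C2 rises to a double bond. C6-C4 rises to a double bond. C7-C1 rises to a double bond. C4-C7 drops to a single bond. C1-C2 drops to a single bond.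

What could one say from this alone? The forecaster reasoned that with one bond breaking and no new sigma bond forming the path should run in one stage. There should be no intermediate. The forecaster argued that the new carbon-sulfur pi bond would be weak compared with the single bond lost. The forecaster also thought, mistakenly, that the ring would lose its cyclic conjugation; with C6 saturated, there is none to lose. It expected the open compound to lie above the closed ring, so the transition state should be late. The forecaster reasoned that sulfur in place of oxygen would weaken the driving force. It expected a barrier somewhat above that of the oxygen analogue.

Now I go to the calculation. I fix my terms before any energy: the level is B3LYP-D3(BJ)/def2-SVP in the gas phase, the energies are given in electronic energy and a barrier is counted from the minimum at the reactant end of the path, unless something else is named. One more term: by bond order is meant the Wiberg bond order in the IAO basis, by charge the IAO charge.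

The bond to watch is S8-C6. 24% into the stretch of the path in which the bonds change, the electronic energy at B3LYP-D3(BJ)/def2-SVP in the gas phase stands at 15.3 kcal/mol above the minimum at the reactant end of the path; S8-C6 is 2.16 Å long (bond order 0.83).

I stay with S8-C6. 72% into that stretch the energy stands at 26.1 kcal/mol; S8-C6 is 2.62 Å long (bond order 0.30).

The path goes on beyond the point at 72% of that stretch: the energy there is still 5.0 kcal/mol above the minimum at the product end of the path. The step as a whole carries a reaction energy that comes to 21.1 kcal/mol in electronic energy between the minima at the two ends of the path at B3LYP-D3(BJ)/def2-SVP in the gas phase.

Where does the transition state lie? The transition state comes at 72% of the stretch of the path in which the bonds change. The blind forecast that the transition state would be late holds: judged by how far the bond change has come at the transition state, 75% (under 40% early, over 60% late), the transition state is late; the per cent of the stretch says where it lies on the way, which is another measure.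

How high is the climb? The calculation arrives at a barrier that comes to 33.2 kcal/mol in electronic energy above the minimum at the reactant end of the path at ωB97M-V/def2-TZVP//B3LYP-D3(BJ)/def2-SVP in the gas phase. Beside it stands a barrier that comes to 26.1 kcal/mol in electronic energy above the minimum at the reactant end of the path at B3LYP-D3(BJ)/def2-SVP in the gas phase. The blind forecast of 28.0 kcal/mol for the barrier in electronic energy above the minimum at the reactant end of the path at B3LYP-D3(BJ)/def2-SVP in the gas phase was 1.9 kcal/mol too high, which counts as a hit.

As for the shape of the path, the blind forecast that the path would run in one stage holds: the path runs in one stage.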